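`C[N:6]=[N+:2]=[N-:1].Fc1c(F)c(F)c([C:9]#[CH:5])c(F)c1F`

What does replacing the 3,5-difluorophenyl group on C9 by a pentafluorophenyl group do to the barrier and to the transition state of this azide-alkyne cycloaddition?

The pentafluorophenyl member is drawn as `C[N:6]=[N+:2]=[N-:1].Fc1c(F)c(F)c([C:9]#[CH:5])c(F)c1F>>C[n:6]1[n:2][n:1][c:9](-c2c(F)c(F)c(F)c(F)c2F)[cH:5]1`, the 3,5-difluorophenyl member as `C[N:6]=[N+:2]=[N-:1].Fc1cc(F)cc([C:9]#[CH:5])c1>>C[n:6]1[n:2][n:1][c:9](-c2cc(F)cc(F)c2)[cH:5]1`. In both, a methyl group sits on N6 and a hydrogen on C5, while the aryl ring sits on C9. Two bonds form, N6-C5 and N1-C9, and a five-membered ring closes. The varied group stands directly on an atom that gains a bond. The 3,5-difluorophenyl ring carries fluorine at its two meta positions, and the pentafluorophenyl ring carries it at both ortho positions, both meta positions and the para position.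

The forecaster reasoned that fluorine on the ring would withdraw electrons through the sigma framework, roughly according to the number of fluorines. Five fluorines should leave the triple bond poorer in electrons than two, and the empty orbital of the alkyne should then pair more tightly with the filled orbital at the azide's terminal nitrogen, though here the forecaster probably picked the wrong end, as an azide's highest filled orbital is largest on the substituted nitrogen, N6. The forecaster judged that the ortho fluorines would impose a minor penalty near C9. It reasoned that lone-pair donation from fluorine back into the ring would offset part of the withdrawal. The forecaster expected the pentafluorophenyl member to have the lower barrier, and it judged how wide the gap would be.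

Barriers are counted from the separated molecules; unless something else is named they are given in electronic energy, in the gas phase, at ωB97M-V/def2-TZVP//B3LYP-D3(BJ)/def2-SVP. The blind forecast that the pentafluorophenyl member would have the lower barrier holds: the barrier in electronic energy above the separated molecules at ωB97M-V/def2-TZVP//B3LYP-D3(BJ)/def2-SVP in the gas phase for the pentafluorophenyl member, 18.7 kcal/mol, is lower than that for the 3,5-difluorophenyl member, 19.9 kcal/mol. On the width of the gap, the blind forecast of 1.5 kcal/mol for the gap by which the pentafluorophenyl member would lie below the other, both barriers taken in electronic energy above the separated molecules at ωB97M-V/def2-TZVP//B3LYP-D3(BJ)/def2-SVP in the gas phase, came out 0.3 kcal/mol too large, which counts as a hit. Across the pair, the barrier in electronic energy above the separated molecules at ωB97M-V/def2-TZVP//B3LYP-D3(BJ)/def2-SVP in the gas phase of the 3,5-difluorophenyl member lies 1.2 kcal/mol above that of the pentafluorophenyl member.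

Next come the two transition states. By bond order is meant the Wiberg bond order in the IAO basis, by charge the IAO charge, at B3LYP-D3(BJ)/def2-SVP. The transition state is early in both members.

The change was made on C9, the atom that gains the new bond N1-C9. That bond comes up for inspection now. The optimised structures have an N1-C9 distance of 2.31 Å at the transition state of the pentafluorophenyl member and an N1-C9 distance of 2.28 Å at the transition state of the 3,5-difluorophenyl member. The other new bond, N6-C5, closes at C5, the neighbour of C9. N6-C5 at the transition state of the pentafluorophenyl member, 2.08 Å, is shorter than that bond at the transition state of the 3,5-difluorophenyl member, 2.14 Å. Comparing the two new bonds within one member, at the transition state of the 3,5-difluorophenyl member, N6-C5 and N1-C9 are about equally far along.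

Charge on C5 comes next: the calculation has -0.16 e on C5 at the transition state of the pentafluorophenyl member and -0.18 e on C5 at the transition state of the 3,5-difluorophenyl member. The two members are about the same in the charge on N6, the charge on N1 and the charge on C9, all at the transition state. Where the step ends, the reaction energy in electronic energy between the separate, relaxed molecules of the two sides at ωB97M-V/def2-TZVP//B3LYP-D3(BJ)/def2-SVP in the gas phase for the pentafluorophenyl member, -75.7 kcal/mol, is higher than that for the 3,5-difluorophenyl member, -77.0 kcal/mol.

Does the N6-C5 distance at the transition state go along with the barrier in this pair?

In this pair the lower barrier in electronic energy above the separated molecules at ωB97M-V/def2-TZVP//B3LYP-D3(BJ)/def2-SVP in the gas phase goes with the shorter N6-C5 distance at the transition state.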